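`c1ccc([N+:1](=[CH2:4])[O-:5])cc1.C[C:9](C=O)=[CH2:2]`

Two bonds have to be made, C4-C2 and O5-C9, and none is drawn as breaking outright: `c1ccc([N+:1](=[CH2:4])[O-:5])cc1.C[C:9](C=O)=[CH2:2]>>C[C@:9]1(C=O)[O:5][N:1](c2ccccc2)[CH2:4][CH2:2]1`. As drawn, from left to right, this step is a 1,3-dipolar cycloaddition of a nitrone to an alkene. Terms come straight away: by bond order is meant the Wiberg bond order in the IAO basis.

Now the structures, atom by atom, with nothing taken on trust. In `[CH2:4]=[N+:1]([O-:5])c1ccccc1` a phenyl ring stands on N1, and N1 carries both O5 and the methylene carbon C4. N1 holds the positive formal charge and O5 the negative one. The partner is `[CH2:2]=[C:9](C)C=O`: its methylene end is C2, and C9 bears a methyl group and the formyl group. The labels fix which ends have to meet: C4 must reach C2, and O5 must reach C9. The drawn product is `C[C@@:9]1(C=O)[CH2:2][CH2:4][N:1](c2ccccc2)[O:5]1`. It holds a five-membered ring. Walking round that ring, O5 is joined to N1, N1 to C4, C4 to C2, C2 to C9, and C9 back to O5. C4-N1 drops to a single bond, and C2-C9 drops to a single bond. The phenyl ring stays on N1, and the methyl and formyl groups stay on C9. The transition state in the calculation has the endo shape, and the formyl group is s-cis.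

What footing do the energies stand on? The level is B3LYP-D3(BJ)/def2-SVP in the gas phase, the energies are given in electronic energy and a barrier is counted from the complex of the two partners, unless something else is named.

Where on the path does the transition state lie? The transition state lies at 36% of the stretch of the path in which the bonds change. And what do C4-C2 and O5-C9 measure at that point? Once 36% of the stretch of the path in which the bonds change lies behind, the electronic energy at B3LYP-D3(BJ)/def2-SVP in the gas phase has come to 6.8 kcal/mol above the complex of the two partners; C4-C2 measures 2.14 Å (bond order 0.39), O5-C9 measures 2.42 Å (0.16). Which of the two new bonds has come further there? At the transition state, O5-C9 is less advanced than C4-C2. How much of the change in bond order is that, counted over both? The two forming bonds have made 28% of their change in bond order at the transition state, on average: by that measure (under 40% early, over 60% late) it is early; where it lies on the way, in per cent of the stretch, is another measure.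

How high is that saddle point? The calculation gives a 6.8 kcal/mol barrier in electronic energy above the complex of the two partners at B3LYP-D3(BJ)/def2-SVP in the gas phase. Beside it stands a 12.2 kcal/mol barrier in electronic energy above the complex of the two partners at ωB97M-V/def2-TZVP//B3LYP-D3(BJ)/def2-SVP in the gas phase.

Do C4-C2 and O5-C9 change together, or one after the other? Along the path O5-C9 lags behind C4-C2. Where does each pass the middle of its change? C4-C2 reaches half of its change at 41% of the stretch of the path in which the bonds change, and O5-C9 reaches half of its change at 72% of that stretch. Along the path the bonds change in one stage.

O5-C9 deserves one more hard look. How does it stand, with C4-C2, near the close of the stretch? Once 97% of the stretch of the path in which the bonds change lies behind, the electronic energy at B3LYP-D3(BJ)/def2-SVP in the gas phase has come to 17.0 kcal/mol below the complex of the two partners; C4-C2 measures 1.55 Å (bond order 0.97), O5-C9 measures 1.61 Å (0.78). The point at 97% of that stretch is not the path's end: its energy stands 7.9 kcal/mol above the minimum at the product end of the path. The step comes out with a reaction energy of -24.9 kcal/mol in electronic energy between the minima at the two ends of the path at B3LYP-D3(BJ)/def2-SVP in the gas phase.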